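How do I read this step from its structures: what reacts with what, and which bonds are new on the product side?

Start from the groups on the reacting atoms in the drawing, `O=c1o[cH:8][cH:2][c:7](C(F)(F)F)[cH:3]1.CS[C:6]#[CH:1]>>CS[C:6]1=[CH:1][C@H:8]2OC(=O)[C@@H:3]1[C:7](C(F)(F)F)=[CH:2]2`. As drawn, from left to right, this step is a Diels-Alder reaction of a 2-pyrone with an alkyne.

In the pyrone `O=c1[cH:3][c:7](C(F)(F)F)[cH:2][cH:8]o1`, a ring of six atoms, C8 carries a hydrogen and is bonded to the ring oxygen, while C3 carries a hydrogen and is bonded to the carbonyl carbon. C7, next to C3, bears the trifluoromethyl group, and C2, between C7 and C8, carries a hydrogen. In the alkyne `[CH:1]#[C:6]SC`, C6 bears the methylthio group and C1 is the terminal carbon with its hydrogen.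

Written with alternating bonds, the pyrone has double bonds at C3-C7 and C2-C8 and a single bond at C7-C2, and the alkyne has its triple bond at C6-C1. Two bonds form: C3-C6 joins the ring carbon beside the carbonyl to the carbon with the methylthio group, and C8-C1 joins the ring carbon beside the oxygen to the terminal carbon. C3-C7 drops to a single bond, C2-C8 drops to a single bond, and C7-C2 rises to a double bond. C6-C1 is a double bond in the product.

The product `CS[C:6]1=[CH:1][C@@H:8]2[CH:2]=[C:7](C(F)(F)F)[C@H:3]1C(=O)O2` is a bicyclic lactone. C3 and C8 are its bridgeheads, each a stereocentre as drawn. Three bridges of two atoms link them: C6 and C1, C7 and C2, the carbonyl carbon and the ring oxygen. The methylthio group and the trifluoromethyl group stand on the two alkene carbons bonded to C3.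

One set of geometries, optimised at B3LYP-D3(BJ)/def2-SVP, serves both levels; each reaction energy is taken between the separate, relaxed molecules of the two sides; all energies are electronic energies in the gas phase. This step's reaction energy is -42.9 kcal/mol at B3LYP-D3(BJ)/def2-SVP and -35.8 kcal/mol at B3LYP-D3(BJ)/def2-TZVP; that is a shift of +7.1 kcal/mol. For this class (389 counted steps), the same change of level shifts the reaction energy by +7.0 kcal/mol in the median, by +6.3 kcal/mol to +8.0 kcal/mol in eight of ten; among those counted, this step lies inside that span. On a further step of the class, the class's rule gives its reaction energy at B3LYP-D3(BJ)/def2-TZVP as the one at B3LYP-D3(BJ)/def2-SVP plus 7.0 kcal/mol, with a margin of 1.0 kcal/mol (how far the span above reaches from its median); the margin tells how well the one level can stand in for the other in this class, not how accurate either is. This step by the rule: -42.9 kcal/mol plus 7.0 kcal/mol comes to -35.9 kcal/mol; the value computed at B3LYP-D3(BJ)/def2-TZVP is -35.8 kcal/mol; the difference, 0.1 kcal/mol, is inside the margin. B3LYP-D3(BJ)/def2-TZVP puts this step's reaction energy too high: on the same geometries ωB97M-V/def2-TZVP gives -43.8 kcal/mol.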